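`Fc1c(F)c(F)c([C:3]#[CH:1])c(F)c1F.C[S:9][OH:4]>>C[S@:9]([C:3](c1c(F)c(F)c(F)c(F)c1F)=[CH2:1])=[O:4]`

`C[C:3]#[CH:1].C[S:9][OH:4]>>C[C:3](=[CH2:1])[S@:9](C)=[O:4]`

Read from left to right, both reactions drawn here are of one class: each is a syn addition of a sulfenic acid to an alkyne over five centres, giving the vinyl sulfoxide.

The two reactions differ in one group: the pentafluorophenyl member carries a pentafluorophenyl ring on C3 of the alkyne, and the methyl member carries a methyl group on that atom. The alkyne of the pentafluorophenyl member is ethynylpentafluorobenzene, a benzene ring with a fluorine atom on each of five carbons and the alkyne on the sixth; the alkyne of the methyl member is propyne. In each alkyne, C1 is the terminal carbon and bears one hydrogen, and C3 is the internal carbon. The partner in both members is methanesulfenic acid, in which S9 bears a methyl group and O4, and O4 bears H4. Two bonds form, C1-H4 and C3-S9, and one breaks, O4-H4. C1-C3 is a triple bond in the alkyne and a double bond in the product. O4 stays on S9, singly bonded in the acid and drawn doubly bonded in the product. The changed group sits directly on C3, one of the atoms at which a new bond forms. The methyl group on S9 is common to both members. In each product, C1 is a terminal methylene carbon carrying the former H4 and its original hydrogen, and C3 carries the changed group and S9.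

The two barriers have the same kind of zero: the separated molecules; the energies at both levels rest on the geometries optimised at B3LYP-D3(BJ)/def2-SVP; all barriers here are electronic energies in the gas phase; no lower barrier is named where the two lie within 1.0 kcal/mol. At M06-2X/def2-TZVP the calculation gives 13.6 kcal/mol for the pentafluorophenyl member and 14.3 kcal/mol for the methyl member; at 0.7 kcal/mol apart the two are too close to call. The pentafluorophenyl member comes to a barrier of 12.6 kcal/mol at ωB97M-V/def2-TZVP, the methyl member to one of 13.8 kcal/mol: the pentafluorophenyl member has the lower barrier, by 1.2 kcal/mol. Set against M06-2X/def2-TZVP, ωB97M-V/def2-TZVP moves the pentafluorophenyl member's barrier by -1.0 kcal/mol and the methyl member's by -0.5 kcal/mol; the methyl member's barrier less the pentafluorophenyl member's makes a gap of +0.7 kcal/mol before the change and of +1.2 kcal/mol after, a move of 0.5 kcal/mol. Among 217 counted pairs that 172 reactions of the class form, a barrier's move has a median size of 0.7 kcal/mol, a gap's move one of 0.2 kcal/mol, and eight of ten gaps move by no more than 0.4 kcal/mol; 104 of the pairs have a gap that is called at M06-2X/def2-TZVP: at ωB97M-V/def2-TZVP the order is kept in 95 of these, turned round in none and too close to call in 9; the count takes in this pair too. As for a further pair of this class, what the gap is at M06-2X/def2-TZVP serves as the estimate at ωB97M-V/def2-TZVP, and eight of ten stay within 0.4 kcal/mol of that; a single barrier is another matter: its median move, 0.7 kcal/mol, is at least twice the gap's, 0.2 kcal/mol; what is counted is what the change of level does to a pair's gap, not the error of either level. The gap of this pair moves by 0.5 kcal/mol, which lies beyond the 0.4 kcal/mol that covers eight cases of ten; at M06-2X/def2-TZVP the two are too close to call; at ωB97M-V/def2-TZVP the pentafluorophenyl member has the lower barrier.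

How often such an estimate holds was counted on some computed cases of the class; for further cases it may hold less often.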